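The forecaster could see the two structures, the bonds that change, the level and the medium, and it could see no number from the calculation. We put the same drawing on the board: `C/[C:2](N)=[C:7](/C)[NH:5][CH:6](C)O>>C[C@@H:2](N)/[C:7](C)=[NH+:5]\[C-:6](C)O`. On the left, C2 and C7 are joined by a double bond. C2 carries an amino group and a methyl group, while C7 carries a methyl group and N5. N5 leads on to C6, which bears a methyl group, a hydroxyl group and H6. On the right, the former H6 is bonded to C2, N5 has a formal positive charge and C6 a formal negative charge. One bond forms, C2-H6, and one breaks, C6-H6. In the same step C7-C2 drops to a single bond and N5-C7 rises to a double bond.

Now we follow the forecaster's reasoning. The forecaster reasoned that H6 would leave C6 as a proton. It thought that C2 would take that proton as the nucleophilic carbon of an enamine. It argued that the hydrogen would come off an unactivated carbon-hydrogen bond, a mistaken premise since that bond is α to both N5 and the hydroxyl oxygen, and that the hydroxyl on C6 would do nothing to help. It pictured a strongly bent transfer between C6 and C2, and it expected that bend to raise the barrier further. The product should lie uphill of the reactant, since the forecaster assumed that charge separation would be poorly tolerated. A strongly uphill step should have a transition state resembling the product. The forecaster inferred a new C2-H6 bond that would be fairly well formed and a C6-H6 bond that would be stretched past its normal length. It concluded that the barrier should stand above the reaction energy and that the transition state should be late.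

We turn to the computed path. The path has a single stage, and along the path C6-H6 and C2-H6 change together. For the bond that breaks we write a C6-H6 distance of 1.11 Å at the reactant end of the path on the board, then a C6-H6 distance of 1.60 Å at the transition state. The forecast of 1.46 Å for C6-H6 was 0.14 Å too short. For the bond that forms, the calculation has a C2-H6 distance of 1.11 Å at the product end of the path, then a C2-H6 distance of 1.38 Å at the transition state. The forecast of 1.38 Å for C2-H6 was exactly right, which counts as a hit.

Next we want the electrons, and we fix our terms: charges are IAO charges and bond orders are Wiberg bond orders in the IAO basis, at B3LYP-D3(BJ)/def2-SVP. On the migration origin we set C6 with a charge of 0.21 e at the reactant end of the path beside C6 with a charge of 0.10 e at the transition state. The hydrogen itself appears as H6 with a charge of 0.11 e at the reactant end of the path and H6 with a charge of 0.07 e at the transition state. The receiving end appears as C2 with a charge of 0.09 e at the reactant end of the path and C2 with a charge of -0.01 e at the transition state.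

How far have the bonds come? In the optimised saddle point we read a C2-H6 bond order of 0.52 and a C6-H6 bond order of 0.38. For the carbon-carbon and carbon-nitrogen bonds the same structure has a C7-C2 bond order of 1.23 and an N5-C7 bond order of 1.32. C2-H6 has made 57% of its change in bond order, and C6-H6 has made 60% of its change in bond order. The two forming and breaking bonds have made 58% of their change in bond order on average. The blind forecast that the transition state would be late does not hold: the saddle point is central.

Last, we come to the energies. Barriers are counted from the minimum at the reactant end of the path; unless something else is named they are given in electronic energy, in the gas phase, at M06-2X/def2-TZVP//B3LYP-D3(BJ)/def2-SVP. For the whole step the calculation has a reaction energy of 40.4 kcal/mol in electronic energy between the minima at the two ends of the path at M06-2X/def2-TZVP//B3LYP-D3(BJ)/def2-SVP in the gas phase. For the climb we write a barrier in electronic energy above the minimum at the reactant end of the path at M06-2X/def2-TZVP//B3LYP-D3(BJ)/def2-SVP in the gas phase that comes to 58.2 kcal/mol. The blind forecast of 52.0 kcal/mol for the barrier in electronic energy above the minimum at the reactant end of the path at M06-2X/def2-TZVP//B3LYP-D3(BJ)/def2-SVP in the gas phase was 6.2 kcal/mol too low.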